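The bonds that have to be made and broken are read from the reaction as drawn, `CC(=O)[C:7]1=[CH:9][CH:1]=[CH:8][C@H:2]1[Si:4](C)(C)C>>CC(=O)[C@:7]1([Si:4](C)(C)C)[CH:9]=[CH:1][CH:8]=[CH:2]1`: Si4-C7 forms and Si4-C2 breaks. Reactant and product each contain one five-membered carbon ring with two double bonds. As drawn, from left to right, this step is a [1,5]-sigmatropic shift of a silyl group around a cyclopentadiene ring.

In the reactant, C2 is the one saturated ring carbon. It carries a hydrogen and the trimethylsilyl group, whose silicon is Si4. C7 is its direct neighbour in the ring. It carries the acetyl group and no hydrogen, and it is doubly bonded to C9. From C9 the ring runs on through C1 and C8 back to C2, and C1 and C8 share the other double bond. C9, C1 and C8 each bear one hydrogen on both sides of the arrow, and no hydrogen moves in this step.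

The silicon therefore passes between two adjacent ring carbons, from C2 to C7. The three methyl groups stay on Si4 throughout, and the acetyl group stays on C7, with its carbon-oxygen double bond drawn the same on both sides. The ring's double bonds change places as well. C2-C8 rises to a double bond, and C9-C1 rises to a double bond. C7-C9 drops to a single bond, and C1-C8 drops to a single bond.

In the product, C7 has become the saturated ring carbon. It holds the acetyl group and the trimethylsilyl group on the same atom, and it bears no hydrogen. C2 now bears a hydrogen alone as its substituent and is doubly bonded to C8. The acetyl group thus begins on a doubly bonded ring carbon and ends on a saturated one, while the atom that receives the silicon is the one bearing that group. The atom that gives up the silicon bears a hydrogen on both sides of the arrow.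

At B3LYP-D3(BJ)/def2-SVP in the gas phase: electronic energies, counted from the minimum at the reactant end of the path; a bond's progress is the share made of its change in Wiberg bond order between the path's two ends. The barrier comes to 15.5 kcal/mol, the reaction energy to +5.4 kcal/mol. The saddle point in numbers: Si4-C7 2.26 Å (bond order 0.33) and Si4-C2 2.23 Å (bond order 0.36). There the two forming and breaking bonds have come 51% of their way on the mean; in its class, 152 steps computed alike, the median is 51% and eight of ten lie between 49% and 54%: this step lies inside that span. Of these steps the half with a reaction energy of +1.4 kcal/mol or under has its saddle points at a median of 50%, the other half at 52%: in this class the bonds have come less far at the saddle points of the steps with the lower reaction energies; this step is of the half with the higher reaction energies. Its class beside two others computed alike, in the order of their median reaction energies; each gives that median and the median of how far the bonds have come at the saddle points: 67 steps of the kind a diimide reduction of an alkyne: -89.5 kcal/mol, 15%; 90 steps of the kind a Wolff rearrangement: -23.2 kcal/mol, 40%; this step's own class, 152 steps: +1.4 kcal/mol, 51%. In this step's class the bonds have come within 3 points of the class's median in eight of ten or more of the steps: so much to allow for on a next step of the class; less far the lower that next step's reaction energy. At the more reliable ωB97M-V/def2-TZVP the median reaction energy for the Wolff rearrangement would be about -33 kcal/mol in place of -23.2 kcal/mol.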